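The forecaster's first thought: this ring should open as a cycloreversion, with the electrons of the two breaking ring bonds going into two new double bonds.

Notes to self, structures next. The reactant `CCC[C@H:8]1[CH2:2][C:7](=O)[O:4]1` is a four-membered lactone with a propyl group on the ring. Going round the ring, C8 carries the propyl group and is bonded to C2, C2 is a methylene bonded to the carbonyl carbon C7, C7 is bonded to the ring oxygen O4, and O4 is bonded back to C8. Two bonds break: C2-C8 and O4-C7. C2-C7 rises to a double bond and C8-O4 rises to a double bond. The fragment from C8 and O4 is `CCCC=O`, and the fragment from C2 and C7 is `C=C=O`.

The forecaster reasoned that this opening should be demanding because it would have to cleave the strong ring carbon-carbon bond and the ester single bond. It reasoned that an electron-poor cumulene would be a demanding product to make. The forecaster expected the propyl group on C8 to help a little, by stabilising partial positive character there as C2-C8 lengthened. The forecaster reasoned that the small ring should lower the cost of starting to break it, but that reorganising four electrons through a constrained four-centre array should keep the cost up. It guessed a single figure for the barrier, and it guessed a stretched length for each of C2-C8 and O4-C7 at the transition state. The forecaster reasoned that the products would not lie strongly downhill, so the transition state should sit central, neither clearly early nor late.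

Now the calculation, one item at a time, starting with the height of the climb. Conventions for what comes next: barriers are counted from the minimum at the reactant end of the path; unless something else is named they are given in electronic energy, in the gas phase, at ωB97M-V/def2-TZVP//B3LYP-D3(BJ)/def2-SVP. For this step the calculation gives a barrier of 57.6 kcal/mol in electronic energy above the minimum at the reactant end of the path at ωB97M-V/def2-TZVP//B3LYP-D3(BJ)/def2-SVP in the gas phase. The blind forecast of 52.0 kcal/mol for the barrier in electronic energy above the minimum at the reactant end of the path at ωB97M-V/def2-TZVP//B3LYP-D3(BJ)/def2-SVP in the gas phase was 5.6 kcal/mol too low. The same path carries a reaction energy in electronic energy between the minima at the two ends of the path at ωB97M-V/def2-TZVP//B3LYP-D3(BJ)/def2-SVP in the gas phase that comes to 28.0 kcal/mol. As for its shape, the path runs in one stage.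

Now the two ring bonds that break. The carbon-carbon one starts as C2-C8 measuring 1.54 Å at the reactant end of the path. The optimised saddle point has C2-C8 measuring 2.27 Å at the transition state. The forecast of 2.20 Å for C2-C8 was 0.07 Å too short, which counts as a hit. The carbon-oxygen ring bond starts as O4-C7 measuring 1.37 Å at the reactant end of the path. In the saddle-point structure we find O4-C7 measuring 1.76 Å at the transition state. The forecast of 1.92 Å for O4-C7 was 0.16 Å too long.

Next question: how far have the bonds come at the transition state? A note on terms for this: the bond orders are of Wiberg's kind, in the IAO basis and the charges are IAO charges, at B3LYP-D3(BJ)/def2-SVP. The breaking pair shows a bond order of 0.34 for C2-C8 at the transition state and a bond order of 0.46 for O4-C7. The two bonds that end up double stand at a bond order of 1.38 for C2-C7 and a bond order of 1.38 for C8-O4. The bond order of O4-C7 at the transition state, 0.46, is larger than that of C2-C8, 0.34. In terms of progress, C2-C8 stands at 66% of its change in bond order at the transition state, and O4-C7 stands at 57% of its change in bond order. On average the two breaking bonds stand at 62% of their change in bond order. The blind forecast that the transition state would be central does not hold: the transition state is late.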